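`O=C(O)O[C:4](O)=[O:2].C=[CH2:1]`

The bonds to be made are C4-C1 and O2-H1, the bond to be broken is C1-H1, and C4-O2 is the double bond that changes its order, with their carbon and oxygen atoms labelled in the reaction `O=C(O)O[C:4](O)=[O:2].C=[CH2:1]>>C=[CH:1][C:4](O)(OC(=O)O)[OH:2]`. A carbon-carbon bond forms, a hydrogen-oxygen bond forms, a carbon-hydrogen bond breaks and a carbon-oxygen double bond becomes a single bond: this pattern the step shares with the other members of its class, steps that start from two molecules, all from a public data set, all recomputed at one level. In the steps of one class the same bonds change and the same ones share an atom; the members have at most 10 non-hydrogen atoms. One molecule is dicarbonic acid, `O=C(O)O[C:4](O)=[O:2]`, in which two carbonyl carbons share one bridging oxygen and each carbon bears a hydroxyl group. The two carbonyl groups are identical as drawn, and the labels mark the one that reacts. C4 is its carbon: it carries O2 as the carbonyl oxygen, a hydroxyl group and the bridging oxygen. The other molecule is ethene, `C=[CH2:1]`, whose carbon C1 bears H1, a second hydrogen and a double bond to a methylene carbon. C1-H1 breaks, and H1 passes to the carbonyl oxygen, where O2-H1 forms. C1 binds to the carbonyl carbon: C4-C1 forms, and C4-O2 drops to a single bond. At the saddle point the reacting atoms C1, C4, O2 and H1 form a ring of four atoms. The product, `C=[CH:1][C:4](O)([OH:2])OC(=O)O`, has a new vinyl group on C4, built from C1 and the methylene carbon. C4 now bears this vinyl group, the bridging oxygen and two hydroxyl groups, one of them the new group at O2, while C1 bears C4, one hydrogen and its double bond. The two barriers told here count from the separated molecules; in this class two molecules meet at the saddle point; all at B3LYP-D3(BJ)/def2-SVP, geometries and harmonic frequencies too, as ideal gases at 298.15 K and 1 atm each. To reach a free energy of activation the electronic barrier is corrected for zero-point energy, for thermal enthalpy and, through minus the temperature times its change, for entropy. The electronic barrier of this step, 71.2 kcal/mol, becomes 79.6 kcal/mol in free energy: the correction amounts to +8.4 kcal/mol. At the saddle point the two partners travel and tumble as one body; the free motion that is lost shows in the entropy term, +11.3 kcal/mol by itself. +9.3 kcal/mol is the median correction over 86 of the class's steps, and +7.4 kcal/mol to +10.7 kcal/mol holds four in five of them; the step told here lies inside that range. An estimate for a further step of the class: its electronic barrier and 9.3 kcal/mol on top, give or take 1.9 kcal/mol; at least four counted steps in five bear that out. Here: 80.5 kcal/mol by the sum, 79.6 kcal/mol by the calculation: 0.9 kcal/mol apart, inside the margin.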